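The question is which bonds change, between which atoms, in the step `O=[N+]([O-])c1ccc([C:6](=[O:4])[N-:3][N+:9]#[C:7]c2ccccc2)cc1>>O=[N+]([O-])c1ccc(-[c:6]2[o:4][c:7](-c3ccccc3)[n:9][n:3]2)cc1`, and what barrier that step has. As drawn, from left to right, this step is a ring closure of an N-acyl nitrile imine to a 1,3,4-oxadiazole. The bond to be made is C7-O4, and the drawing has no bond that breaks outright. Between the two drawings, C6-O4 drops to a single bond, C7-N9 drops from a triple to a double bond, and N3-C6 rises to a double bond. In the reactant the atoms form an open chain, O4, C6, N3, N9, C7. C6 carries O4 as a carbonyl oxygen and also a para-nitrophenyl group, with the nitro group opposite the point of attachment. N3 bears a formal negative charge, N9 bears a formal positive charge, and the two nitrogens are neighbours. C7 ends the chain and carries a phenyl group. O4 begins with one neighbour, C6, and ends with two, C6 and C7; C7 begins with two neighbours, N9 and the phenyl carbon, and ends with three. C7-O4 joins the two ends of the chain, so a five-membered ring closes. In the product N3 and N9 carry no formal charge. Each barrier stands above the reactant at its lowest located minimum; one level serves throughout, B3LYP-D3(BJ)/def2-SVP, and the energies are electronic; every structure stays as optimised in the gas phase; a solvent model changes the energy alone. This step has a barrier of 6.8 kcal/mol in the gas phase and one of 7.7 kcal/mol in a conductor-like polarizable continuum model of toluene; that makes a shift of +0.9 kcal/mol. Looking at all 134 counted steps of this class, the shifts centre on a median of +0.8 kcal/mol, with eight of ten inside +0.3 kcal/mol to +1.0 kcal/mol; this step belongs to those counted and lies within that span. Turning to a further step of this class, the barrier in the gas phase plus 0.8 kcal/mol serves as the estimate of the one in the conductor-like model of toluene, in most cases within 0.5 kcal/mol, the span's greatest distance from the median; such a margin leaves the continuum model's own error aside; more than half of the median shift is margin here (0.5 kcal/mol of 0.8 kcal/mol): the direction carries to a further step, the size much less so. Worked through for this step, 6.8 kcal/mol plus 0.8 kcal/mol equals 7.6 kcal/mol; the calculation in the conductor-like model of toluene gives 7.7 kcal/mol, and that leaves 0.1 kcal/mol, inside the margin; had nothing been added, 0.9 kcal/mol would lie between the two.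

How often such an estimate holds was counted on some computed cases of the class; for further cases it may hold less often.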